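Look at `Cl/[CH:1]=[CH:3]/[CH:6]=[O:8].CO/[CH:7]=[CH:5]\C>>CO[C@H:7]1[O:8][CH:6]=[CH:3][C@H:1](Cl)[C@H:5]1C`: chlorine sits on C1, next to C3, and O8 is the carbonyl oxygen on C6. On the partner, a methoxy group sits on C7 and a methyl group sits on C5.

As drawn, from left to right, this step is a hetero-Diels-Alder reaction of a heterodiene with an alkene.

Which bonds have to change? Two bonds form, C1-C5 and O8-C7, and a six-membered ring closes. C3-C6 rises to a double bond, while C1-C3, C6-O8 and C5-C7 each drop to a single bond.

What would one expect from these groups? The forecaster judged the enal to be the acceptor and the enol ether the donor. The methoxy group on C7 was thought to raise the donor orbital. The chlorine on C1 should lower the barrier slightly, and the methyl group on C5 should slow the approach slightly. The forecaster reasoned that two pi bonds become two sigma bonds, so the step should release energy. It expected less release than in an all-carbon ring closure because a strong carbonyl pi bond would be sacrificed. It thought the methyl and methoxy groups on the product ring would cost some energy as well.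

How high is the climb? The setting, unless another is named: electronic energy, ωB97M-V/def2-TZVP//B3LYP-D3(BJ)/def2-SVP, the gas phase, with a barrier measured from the separated molecules. This step's numbers are for its exo transition state. The step shows a barrier of 18.2 kcal/mol in electronic energy above the separated molecules at ωB97M-V/def2-TZVP//B3LYP-D3(BJ)/def2-SVP in the gas phase. The blind forecast of 23.0 kcal/mol for the barrier in electronic energy above the separated molecules at ωB97M-V/def2-TZVP//B3LYP-D3(BJ)/def2-SVP in the gas phase proved 4.8 kcal/mol too high.

What happens to that figure as the kind of energy changes? Zero-point energy is the vibrational energy that a molecule keeps even at absolute zero. Including it, the step has a barrier of 20.4 kcal/mol in electronic energy with zero-point energy above the separated molecules at ωB97M-V/def2-TZVP//B3LYP-D3(BJ)/def2-SVP in the gas phase. Enthalpy brings a barrier of 19.4 kcal/mol in enthalpy above the separated molecules at ωB97M-V/def2-TZVP//B3LYP-D3(BJ)/def2-SVP in the gas phase. Free energy brings a barrier of 34.3 kcal/mol in free energy (harmonic, 1 atm) above the separated molecules at ωB97M-V/def2-TZVP//B3LYP-D3(BJ)/def2-SVP in the gas phase. The Grimme treatment of low modes gives a barrier of 34.3 kcal/mol in free energy (low modes after Grimme, 1 atm) above the separated molecules at ωB97M-V/def2-TZVP//B3LYP-D3(BJ)/def2-SVP in the gas phase. A change of standard state gives a barrier of 32.4 kcal/mol in free energy (harmonic, 1 M) above the separated molecules at ωB97M-V/def2-TZVP//B3LYP-D3(BJ)/def2-SVP in the gas phase, and with the Grimme treatment a barrier of 32.4 kcal/mol in free energy (low modes after Grimme, 1 M) above the separated molecules at ωB97M-V/def2-TZVP//B3LYP-D3(BJ)/def2-SVP in the gas phase.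

Where else can the count begin? The calculation finds a barrier of 23.4 kcal/mol in electronic energy above the complex of the two partners at ωB97M-V/def2-TZVP//B3LYP-D3(BJ)/def2-SVP in the gas phase. Its free-energy counterpart is a barrier of 27.2 kcal/mol in free energy (harmonic, 1 atm) above the complex of the two partners at ωB97M-V/def2-TZVP//B3LYP-D3(BJ)/def2-SVP in the gas phase.

How far apart do the two zeros lie? Counted from the complex of the two partners the barrier in electronic energy at B3LYP-D3(BJ)/def2-SVP in the gas phase is 9.0 kcal/mol higher than counted from the separated molecules. The depth of the complex is no sharp number here: in a double-zeta basis close partners borrow each other's basis functions, and that lowers both the complex and the transition state by a few kcal/mol against the separated molecules.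

Where does the step lead? The two sides differ by a -38.4 kcal/mol reaction energy in electronic energy between the separate, relaxed molecules of the two sides at ωB97M-V/def2-TZVP//B3LYP-D3(BJ)/def2-SVP in the gas phase. The blind forecast of -20.0 kcal/mol for the reaction energy in electronic energy between the separate, relaxed molecules of the two sides at ωB97M-V/def2-TZVP//B3LYP-D3(BJ)/def2-SVP in the gas phase proved 18.4 kcal/mol too high. The path ends with a -33.7 kcal/mol reaction energy in electronic energy between the minima at the two ends of the path at ωB97M-V/def2-TZVP//B3LYP-D3(BJ)/def2-SVP in the gas phase. The geometry level has a -29.0 kcal/mol reaction energy in electronic energy between the minima at the two ends of the path at B3LYP-D3(BJ)/def2-SVP in the gas phase.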